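I start from the drawing: `CO[B:9](OC)[C@@H:3]1[CH:4]=[CH:1][CH:6]=[C:2]1CC#N>>CO[B:9](OC)[C@H:4]1[CH:3]=[C:2](CC#N)[CH:6]=[CH:1]1`. On the left, B9 carries two methoxy groups and sits on C3. The ring has five carbons. C3 has C2 and C4 as its ring neighbours. C2 bears the cyanomethyl group, and C4 bears a hydrogen.

Now I commit to the bonds. B9-C3 breaks and B9-C4 forms. C3-C2 rises to a double bond. C1-C6 rises to a double bond. C4-C1 drops to a single bond. C6-C2 drops to a single bond.

As drawn, from left to right, this step is a [1,5]-sigmatropic shift of a boryl group around a cyclopentadiene ring.

The forecaster pictured boron bridging C3 and C4 at the saddle point. It reasoned that the empty p orbital on boron would accept density from the ring. The forecaster argued that lone pairs on the two methoxy groups would damp that electron deficiency, and that the bridged structure would get less help from boron. The forecaster reasoned that the cyanomethyl group on C2 and the boryl group on C3 would press on each other in the reactant. It expected relief once boron reached C4, with C2 one atom removed from it. The forecaster judged that electronic differences would be small, and it expected the product to be the more stable isomer.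

Now for the energies: here the level is ωB97M-V/def2-TZVP//B3LYP-D3(BJ)/def2-SVP in the gas phase, energies are told in electronic energy and a barrier is measured from the reactant at its lowest located minimum, save where something else is named. The saddle point stands at a barrier of 15.7 kcal/mol above the reactant at its lowest located minimum, in electronic energy at ωB97M-V/def2-TZVP//B3LYP-D3(BJ)/def2-SVP in the gas phase. The blind forecast of 17.0 kcal/mol for the barrier in electronic energy above the reactant at its lowest located minimum at ωB97M-V/def2-TZVP//B3LYP-D3(BJ)/def2-SVP in the gas phase lies 1.3 kcal/mol over the calculated value and counts as a hit.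

I take the zero-point term next and write down a barrier of 14.7 kcal/mol above the reactant at its lowest located minimum, in electronic energy with zero-point energy at ωB97M-V/def2-TZVP//B3LYP-D3(BJ)/def2-SVP in the gas phase.

The enthalpy of activation is the heat content of the saddle point minus that of the reactant, with vibrational, rotational and translational energy included. For this step I have a barrier of 14.5 kcal/mol above the reactant at its lowest located minimum, in enthalpy at ωB97M-V/def2-TZVP//B3LYP-D3(BJ)/def2-SVP in the gas phase. Going from electronic energy to enthalpy at B3LYP-D3(BJ)/def2-SVP in the gas phase lowers the barrier, counted from the reactant at its lowest located minimum, by 1.2 kcal/mol.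

Free energy comes next, and I note a barrier of 15.3 kcal/mol above the reactant at its lowest located minimum, in free energy (harmonic, 1 atm) at ωB97M-V/def2-TZVP//B3LYP-D3(BJ)/def2-SVP in the gas phase. Going from electronic energy to free energy (harmonic, 1 atm) at B3LYP-D3(BJ)/def2-SVP in the gas phase moves the barrier, counted from the reactant at its lowest located minimum, by 0.4 kcal/mol: the two values count as about the same. The low-mode treatment brings a barrier of 15.0 kcal/mol above the reactant at its lowest located minimum, in free energy (low modes after Grimme, 1 atm) at ωB97M-V/def2-TZVP//B3LYP-D3(BJ)/def2-SVP in the gas phase. Switching the standard state, I write a barrier of 15.3 kcal/mol above the reactant at its lowest located minimum, in free energy (harmonic, 1 M) at ωB97M-V/def2-TZVP//B3LYP-D3(BJ)/def2-SVP in the gas phase. With both changes I have a barrier of 15.0 kcal/mol above the reactant at its lowest located minimum, in free energy (low modes after Grimme, 1 M) at ωB97M-V/def2-TZVP//B3LYP-D3(BJ)/def2-SVP in the gas phase.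

Now I hold the structures still and change the method. Keeping the structures of the saddle point and of the minima on both sides as B3LYP-D3(BJ)/def2-SVP gave them, the barrier in electronic energy above the reactant at its lowest located minimum in the gas phase is 16.0 kcal/mol at B3LYP-D3(BJ)/def2-SVP, 15.4 kcal/mol at B3LYP/6-31G(d), 12.9 kcal/mol at PBE0-D3(BJ)/def2-SVP, 15.5 kcal/mol at ωB97X-D/def2-SVP and 15.7 kcal/mol at ωB97M-V/def2-TZVP. I take each shift in turn. To begin, going from B3LYP-D3(BJ)/def2-SVP to B3LYP/6-31G(d)//B3LYP-D3(BJ)/def2-SVP, in electronic energy in the gas phase, moves the barrier, counted from the reactant at its lowest located minimum, by 0.6 kcal/mol: the two values count as about the same. Next, going from B3LYP-D3(BJ)/def2-SVP to ωB97X-D/def2-SVP//B3LYP-D3(BJ)/def2-SVP, in electronic energy in the gas phase, moves the barrier, counted from the reactant at its lowest located minimum, by 0.5 kcal/mol: the two values count as about the same. Then going from B3LYP-D3(BJ)/def2-SVP to PBE0-D3(BJ)/def2-SVP//B3LYP-D3(BJ)/def2-SVP, in electronic energy in the gas phase, lowers the barrier, counted from the reactant at its lowest located minimum, by 3.1 kcal/mol.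

Where does the step lead? The path carries a reaction energy of 2.7 kcal/mol between the minima at the two ends of the path, in electronic energy at ωB97M-V/def2-TZVP//B3LYP-D3(BJ)/def2-SVP in the gas phase. I also note a reaction energy of 3.2 kcal/mol between the minima at the two ends of the path, in electronic energy at B3LYP-D3(BJ)/def2-SVP in the gas phase. The calculation adds a reaction energy of 1.6 kcal/mol between the reactant and the product, each at its lowest located minimum, in electronic energy at ωB97M-V/def2-TZVP//B3LYP-D3(BJ)/def2-SVP in the gas phase. On the energy of the step as a whole, the blind forecast of -2.0 kcal/mol for the reaction energy in electronic energy between the reactant and the product, each at its lowest located minimum at ωB97M-V/def2-TZVP//B3LYP-D3(BJ)/def2-SVP in the gas phase lies 3.6 kcal/mol under the calculated value.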